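`C[SiH2:6][CH2:2]/[CH:1]=[CH:7]/C1CCC1>>C[SiH2:6][C@@H:7](C1CCC1)[CH:1]=[CH2:2]`

`C[SiH2:6][CH2:2]/[CH:1]=[CH:7]/c1ccc(F)cc1>>C[SiH2:6][C@H:7](c1ccc(F)cc1)[CH:1]=[CH2:2]`

Each of the two reactions drawn here, read from left to right, is a 1,3-silyl shift of an allylsilane.

The cyclobutyl member and the 4-fluorophenyl member share the same reacting atoms. In each reactant, the silicon atom Si6 carries one methyl group and two hydrogens and is bonded to the methylene carbon C2. C2 is bonded to C1, and a double bond joins C1 to C7, which bears one hydrogen and the group that varies. Each reaction forms Si6-C7 and breaks Si6-C2. In the same step, C2-C1 rises to a double bond and C1-C7 drops to a single bond. The methyl group and the two hydrogens stay on silicon throughout. The one group that is changed stands on C7, an atom that gains a bond to silicon. The cyclobutyl member has a saturated ring of four carbons there, attached through one ring carbon. The 4-fluorophenyl member has a benzene ring there, with fluorine at the ring position opposite the point of attachment. Each product has silicon on C7, and C7 also carries one hydrogen, the changed group and a vinyl group made up of C1 and C2, whose methylene end is C2. C7 is a stereocentre in both products.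

For either member a barrier is the height above the reactant at its lowest located minimum; the geometries come from B3LYP-D3(BJ)/def2-SVP for both levels; the kind of energy and the medium stay the same throughout: electronic energy, in the gas phase; gaps of 1.0 kcal/mol or less are left uncalled.

The cyclobutyl member's barrier stands at 52.2 kcal/mol and the 4-fluorophenyl member's at 47.9 kcal/mol at B3LYP-D3(BJ)/def2-SVP: the two lie 4.3 kcal/mol apart, and the 4-fluorophenyl member has the lower barrier.

For the cyclobutyl member the barrier at B3LYP-D3(BJ)/def2-TZVP is 51.0 kcal/mol, for the 4-fluorophenyl member it is 46.6 kcal/mol, a gap of 4.4 kcal/mol with the 4-fluorophenyl member as the lower.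

With the change of level the cyclobutyl member's barrier moves by -1.2 kcal/mol and the 4-fluorophenyl member's by -1.3 kcal/mol; the gap, the 4-fluorophenyl member's barrier less the cyclobutyl member's, goes from -4.3 kcal/mol to -4.4 kcal/mol: a move of 0.1 kcal/mol.

Among 245 counted pairs that 186 reactions of the class form, the same change of level moves a barrier by 1.3 kcal/mol in the median and a pair's gap by 0.1 kcal/mol, sizes without sign; eight of ten gaps move by 0.4 kcal/mol or less; among the 158 pairs with a called gap at B3LYP-D3(BJ)/def2-SVP the order is the same at B3LYP-D3(BJ)/def2-TZVP for 149, the other way round for none and too close to call for 9; this pair is one of those counted.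

Where a further pair of the class comes in, the gap at B3LYP-D3(BJ)/def2-SVP carries over to B3LYP-D3(BJ)/def2-TZVP as it is, within 0.4 kcal/mol in eight cases of ten; against a gap's 0.1 kcal/mol, a barrier's own median move is 1.3 kcal/mol: twice as much or more; these numbers are on the change of level alone, not on how true either level is.

For this pair the gap's move is 0.1 kcal/mol: within the 0.4 kcal/mol that covers eight cases of ten; the 4-fluorophenyl member has the lower barrier at B3LYP-D3(BJ)/def2-SVP and at B3LYP-D3(BJ)/def2-TZVP alike: the order holds.

How often such an estimate holds was counted on some computed cases of the class; for further cases it may hold less often.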